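I begin with what the forecaster had. It could see the structures and the drawn reaction. It could not see one number of the calculation. The reaction as drawn: `C1C(Cc2nnc3n2ccc([c:8]3[Cl:1])OCc2ccccc2-c2ccccc2)C1.[O-:7][c:9]1ccc(F)cc1>>[Cl-:1].c12nnc(n1ccc(OCc1ccccc1-c1ccccc1)[c:8]2[O:7][c:9]1ccc(F)cc1)CC1CC1`. On the left the substrate carries chlorine on C8. The 4-fluorophenoxide carries its negative charge on O7, and O7 sits on C9. On the right O7 is bonded to C8, and chloride stands alone. So C8-O7 forms and Cl1-C8 breaks. I keep those two bonds in view.

The drawing shows an attack of an anion at a halogen-bearing aromatic carbon.

Now its reasoning. The forecaster assumed one step with both bond changes and no adduct as an intermediate. The forecaster judged chloride a good leaving group and the phenoxide only a moderate nucleophile. The forecaster thought that attack at C8 would push negative charge toward the triazole. The forecaster reasoned that the neighbouring ether oxygen would work against this by donating electrons into the ring. The para fluorine should matter little to the barrier. The forecaster argued that the bare anion would have to give up its concentrated charge on oxygen. The forecaster reasoned that ion-dipole contacts would stabilize the two partners before attack. The forecaster inferred a barrier height from these points. The forecaster pictured an addition-dominated transition state. The forecaster expected C8-O7 to be well shortened but incomplete there. The forecaster expected Cl1-C8 to be moderately stretched.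

Time for the calculation. A neural network potential named OrbMol v2 provided the structures and energies. Energies are gas-phase free energy (low modes after Grimme, 298 K, 1 atm), measured from the complex of the two partners, unless noted.

I take the height of the step next. The calculation gives the step a barrier of 21.3 kcal/mol. The blind guess of 17.0 kcal/mol for the barrier ended up 4.3 kcal/mol too low. The path was followed from one initial conformer.

Now the balance between the two sides. I note a reaction energy of -14.1 kcal/mol between the path's two minima, with the products together as one complex.

Then the bonds, one at a time. GFN2-xTB supplied charges and Wiberg bond orders.

I take C8-O7 now. The saddle point has a C8-O7 length of 1.76 Å at the saddle. The guess of 1.87 Å for C8-O7 lay 0.11 Å too long. For this same bond I note C8-O7 with a bond order of 0.49. Its neighbour on the oxygen comes next, with C9-O7 with a bond order of 1.16. In the product I read C8-O7 at 1.37 Å at the product end of the path.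

One bond remains, the one to chlorine. The calculation assigns Cl1-C8 with a bond order of 0.92 at the saddle. In the reactant I read Cl1-C8 at 1.72 Å at the start of the path. Against that I set Cl1-C8 at 1.77 Å at the saddle. The guess of 2.10 Å for Cl1-C8 lay 0.33 Å too long. The potential mimics ωB97M-V in def2-TZVPD. The energy of the saddle point was lowered by three tenths of a kcal/mol, to match DFT on like steps.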